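A: On seeing `[H]/N=[C:9](\N)[C:3](N)(N)[C-:4]=[NH2+:1]`, the forecaster thought of a carbene. It reasoned that the negative charge drawn on C4 and the positive charge drawn on N1 describe a carbene carbon held up by the lone pair of the neighbouring nitrogen.

B: And the product is `[H]/N=[C:9](\N)[C:4]([NH2:1])=[C:3](N)N`. What has to happen between the two drawings?

A: The amidine carbon C9 moves over by one place. C3-C9 breaks and C4-C9 forms. C3, C4 and C9 are the three reacting atoms, so they make a ring of three at the saddle point.

B: What did the forecaster make of the groups around that ring?

A: C3 carries two amino groups. The forecaster argued that their lone pairs would take up the positive character left on C3 as C9 departs. It reasoned that an unsaturated carbon such as C9 should migrate through a bridged arrangement with overlap to both ends. The amino group on C4 was thought to steady the carbene and so to keep the step from being barrierless. The forecaster judged that the first two effects would outweigh the third, and it therefore expected an easy climb.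

B: And the position of the saddle point?

A: The forecaster expected the step to release a great deal of energy, since a carbene would be traded for a conjugated alkene. It inferred that the transition state should therefore come early. The departing bond would then be stretched only a little, and the arriving bond would still be long.

B: Geometry, then. Where do the two bonds start and end?

A: The calculation gives C3-C9 measuring 1.55 Å at the reactant end of the path. On the other side it gives C4-C9 measuring 1.47 Å at the product end of the path.

B: And in between?

A: The saddle point shows C4-C9 at 2.00 Å and C3-C9 at 1.89 Å at the transition state. It carries a single imaginary frequency of 510i cm-1, and C3-C9 makes up 52% of the stretching of the two forming and breaking bonds in the imaginary mode.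

B: How far have the bonds changed there? Say what you count by.

A: A convention for that: by bond order is meant the Wiberg bond order in the IAO basis, by charge the IAO charge, at B3LYP-D3(BJ)/def2-SVP. The calculation finds C4-C9 with a bond order of 0.38 at the transition state and C3-C9 with a bond order of 0.45. The other two bonds of the list appear as C4-N1 with a bond order of 1.31 and C4-C3 with a bond order of 1.18.

B: As shares of the whole change?

A: By the calculation, C4-C9 stands at 35% of its change in bond order, and C3-C9 stands at 50% of its change in bond order. For the pair, on average the two forming and breaking bonds stand at 42% of their change in bond order.

B: Does the path show any pause?

A: The calculation says that along the path the bonds change in one stage, with a synchronicity of 0.82 at the transition state.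

B: The forecaster spoke of positive character on C3. What do the charges say?

A: The calculation puts 0.20 e on C3 at the reactant end of the path, and then 0.26 e on C3 at the transition state. For the receiving carbon it has -0.20 e on C4 at the reactant end of the path and then -0.22 e on C4 at the transition state.

B: Now the energies. State the convention.

A: Throughout, energies are given in electronic energy at ωB97M-V/def2-TZVP//B3LYP-D3(BJ)/def2-SVP in the gas phase, unless something else is named, and a barrier is counted from the minimum at the reactant end of the path. The calculation gives a reaction energy of -43.2 kcal/mol in electronic energy between the minima at the two ends of the path at ωB97M-V/def2-TZVP//B3LYP-D3(BJ)/def2-SVP in the gas phase.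

B: And the climb?

A: It comes out as a barrier of 23.2 kcal/mol in electronic energy above the minimum at the reactant end of the path at ωB97M-V/def2-TZVP//B3LYP-D3(BJ)/def2-SVP in the gas phase.

B: Then go through the guesses one at a time. The barrier?

A: On the height, the blind forecast of 10.0 kcal/mol for the barrier in electronic energy above the minimum at the reactant end of the path at ωB97M-V/def2-TZVP//B3LYP-D3(BJ)/def2-SVP in the gas phase came out 13.2 kcal/mol too low.

B: The new bond?

A: On its length, the blind forecast of 2.15 Å for C4-C9 at the transition state came out 0.15 Å too long, which counts as a hit.

B: The old bond?

A: There, the forecast of 1.75 Å for C3-C9 came out 0.14 Å too short, which counts as a hit.

B: And the place of the saddle point on the path?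

A: On that, the blind forecast that the transition state would be early does not hold: this is a central transition state.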